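How high is the barrier of the step `CS[C:5](=[S:4])[O:1][c:3]1cccc(-c2ccc(C#N)cc2)c1>>CS[C:5]([S:4][c:3]1cccc(-c2ccc(C#N)cc2)c1)=[O:1]`, and how does that figure depend on the way it is counted?

C3-S4 has to form and C3-O1 has to break. C3 is a ring carbon of the aryl group, whose second ring carries the cyano group. O1 and S4 both stand on C5, which also bears the methylthio group, and C5 stays bonded to both atoms on each side of the drawing. In the same step, O1-C5 rises to a double bond and C5-S4 drops to a single bond.

The step drawn here, read from left to right, is a 1,3 shift of an aryl group from oxygen to sulfur in O-aryl thiono compounds.

Three questions are open. How high does the saddle point between the two ends stand? What happens to that height as one kind of energy replaces another? From which minimum does the count start?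

The setting, unless another is named: electronic energy, ωB97M-V/def2-TZVP//B3LYP-D3(BJ)/def2-SVP, the gas phase, with a barrier measured from the reactant at its lowest located minimum.

The saddle point stands at a barrier of 41.3 kcal/mol in electronic energy above the reactant at its lowest located minimum at ωB97M-V/def2-TZVP//B3LYP-D3(BJ)/def2-SVP in the gas phase. The answer now moves through the kinds of energy, one at a time. The first entry is a barrier of 39.5 kcal/mol in electronic energy with zero-point energy above the reactant at its lowest located minimum at ωB97M-V/def2-TZVP//B3LYP-D3(BJ)/def2-SVP in the gas phase. Next comes a barrier of 39.5 kcal/mol in enthalpy above the reactant at its lowest located minimum at ωB97M-V/def2-TZVP//B3LYP-D3(BJ)/def2-SVP in the gas phase. The calculation then has a barrier of 40.0 kcal/mol in free energy (harmonic, 1 atm) above the reactant at its lowest located minimum at ωB97M-V/def2-TZVP//B3LYP-D3(BJ)/def2-SVP in the gas phase.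

The treatment of low modes after Grimme gives each vibration an entropy between that of a harmonic oscillator and that of a free rotor, closer to the rotor the softer the vibration, while zero-point energy and enthalpy stay harmonic. This treatment brings a barrier of 39.6 kcal/mol in free energy (low modes after Grimme, 1 atm) above the reactant at its lowest located minimum at ωB97M-V/def2-TZVP//B3LYP-D3(BJ)/def2-SVP in the gas phase.

What remains among the kinds of energy is the standard state. The harmonic treatment there yields a barrier of 40.0 kcal/mol in free energy (harmonic, 1 M) above the reactant at its lowest located minimum at ωB97M-V/def2-TZVP//B3LYP-D3(BJ)/def2-SVP in the gas phase. The Grimme treatment there yields a barrier of 39.6 kcal/mol in free energy (low modes after Grimme, 1 M) above the reactant at its lowest located minimum at ωB97M-V/def2-TZVP//B3LYP-D3(BJ)/def2-SVP in the gas phase.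

From where is the barrier counted? This step has one reacting molecule, and two starting points stand open. The second of these gives a barrier of 41.3 kcal/mol in electronic energy above the minimum at the reactant end of the path at ωB97M-V/def2-TZVP//B3LYP-D3(BJ)/def2-SVP in the gas phase.

Where does the step lead? In the product, the aryl group stands on S4 and O1 is the carbonyl oxygen on C5.

The step has a -14.1 kcal/mol reaction energy in electronic energy between the minima at the two ends of the path at B3LYP-D3(BJ)/def2-SVP in the gas phase.

It also has a -15.2 kcal/mol reaction energy in electronic energy between the minima at the two ends of the path at ωB97M-V/def2-TZVP//B3LYP-D3(BJ)/def2-SVP in the gas phase.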